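Which bonds have to be made and broken in the step `CO[C:9](OC)=[C:2]=O.C[C:4]#[CH:3]>>CO[C:9]1(OC)[C:2](=O)[CH:3]=[C:4]1C`, and what stands at each reacting atom?

As drawn, from left to right, this step is a [2+2] cycloaddition of a ketene with an alkyne to a cyclobutenone.

Two bonds form, C9-C4 and C2-C3, and these are the new bonds on the product side. Nothing is broken outright: C9-C2 drops to a single bond, and C3-C4, a triple bond in the alkyne, is a double bond in the product. The left side holds two molecules. One is a ketene in which C2 stands between C9 and the ketene oxygen, with a double bond to each, and C9 carries two methoxy groups. The other is propyne, whose terminal carbon C3 bears one hydrogen and whose internal carbon C4 bears the methyl group. The right side holds one molecule, a cyclobutenone, and its ring has four carbons. C2 is the carbonyl carbon of this ring. C9 has four single bonds, two to methoxy oxygens and one each to C2 and C4. The methyl-bearing carbon C4 is the alkyne carbon bonded to C9, and the hydrogen-bearing carbon C3 is the one bonded to C2.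

A reaction energy is the difference between the separate, relaxed molecules of the two sides; all energies are electronic energies in the gas phase; both levels are run on one set of geometries, from B3LYP-D3(BJ)/def2-SVP. This step's reaction energy reads -56.8 kcal/mol at M06-2X/def2-TZVP and -60.4 kcal/mol at ωB97M-V/def2-TZVP; that is a shift of -3.6 kcal/mol. Among the 76 steps counted for this class, the median shift is -3.7 kcal/mol and eight of ten fall between -4.7 kcal/mol and -2.7 kcal/mol; this step is among those counted and lies inside that span. With a further step of this class in hand, its reaction energy at M06-2X/def2-TZVP less 3.7 kcal/mol stands for the one at ωB97M-V/def2-TZVP, give or take 1.0 kcal/mol, that span's farthest reach from its median; the margin tells how well the one level can stand in for the other in this class, not how accurate either is. Applied to this step, the rule turns -56.8 kcal/mol into -60.5 kcal/mol (less 3.7 kcal/mol), against -60.4 kcal/mol at ωB97M-V/def2-TZVP; 0.1 kcal/mol apart, inside the margin.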